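In `C[C@@H:3]1[C:2](Cl)=[CH:5][CH2:9][S:8]1(=O)=O>>C/[CH:3]=[C:2](\Cl)[CH:5]=[CH2:9].O=[S:8]=O`, the sulfur S8 carries two oxygens and is bound to C3 and C9. C3 carries a methyl group and a hydrogen and is a stereocentre as drawn, C9 is a methylene carbon, and the chlorine sits on C2, the ring neighbour of C3.

As drawn, from left to right, this step is a cheletropic loss of sulfur dioxide from a 3-sulfolene to a diene.

What stands on each side? On the left stands one molecule, a five-membered ring of C3, C2, C5, C9 and S8 with its one carbon-carbon double bond between C2 and C5. On the right stand two molecules: the open-chain diene `[CH2:9]=[CH:5]/[C:2](Cl)=[CH:3]/C`, with the chain C3, C2, C5, C9, and sulfur dioxide `O=S=O`.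

Which bonds change? Two bonds are gone on the product side, C3-S8 and C9-S8, and no new pair of atoms is joined. C3-C2 rises to a double bond, C5-C9 rises to a double bond, and C2-C5 drops to a single bond. The stereocentre at C3 is lost.

Throughout this class one molecule becomes two; everything here is at B3LYP-D3(BJ)/def2-SVP in the gas phase, the geometries and harmonic frequencies too; both reaction energies are taken between the separate, relaxed molecules of the two sides, the reactant side's energy being taken off the product side's. The electronic reaction energy of this step, 6.0 kcal/mol, becomes 2.1 kcal/mol with zero-point energy: the correction amounts to -3.9 kcal/mol. The correction is a change in zero-point energy, the energy that every vibration keeps even at absolute zero: two molecules made from one have fewer vibrations together than the one had. For the 8,144 computed steps of whatever class in which one molecule becomes two, the largest with 24 non-hydrogen atoms, the median of the corrections is -3.8 kcal/mol and four in five fall between -5.0 kcal/mol and -2.4 kcal/mol; for any such step of a class not counted here: take 3.8 kcal/mol off its electronic reaction energy; margin 1.4 kcal/mol. Narrowed to this class (493 counted steps) the median correction is -3.5 kcal/mol and four in five fall between -3.8 kcal/mol and -3.2 kcal/mol; this step's own correction lies under that range. With the class known, take 3.5 kcal/mol off a further step's electronic reaction energy to get the one with zero-point energy, with a margin of 0.3 kcal/mol (how far that range reaches from its median); neither margin says how accurate a reaction energy is at this level: each measures the spread of the correction. Worked on this step, the rule by the count of molecules gives 2.2 kcal/mol; computed: 2.1 kcal/mol; 0.1 kcal/mol apart, inside the count's margin of 1.4 kcal/mol. By the class's median, 6.0 kcal/mol less 3.5 kcal/mol, the estimate for this step is 2.5 kcal/mol: a gap of 0.4 kcal/mol to the computed 2.1 kcal/mol, outside the class's margin of 0.3 kcal/mol; on this step the rule by the count of molecules is the closer of the two. B3LYP-D3(BJ)/def2-SVP puts this step's electronic reaction energy too low: on the same geometries ωB97M-V/def2-TZVP gives +15.4 kcal/mol.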